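Look at what is drawn on the board: `CC[CH:8]=[N+:4]=[N-:2].C[C:7]#[CH:6]>>CC[C@@H:8]1[N:4]=[N:2][CH:6]=[C:7]1C`. The ethyl group sits on the diazo carbon C8, the methyl group sits on the alkyne carbon C7, and C6 bears a hydrogen. Now swap that methyl group for a 2-pyridyl group and you have the alkyne `[CH:6]#[C:7]c1ccccn1`; everything else stays as drawn. Where does the change sit? On C7 itself, an atom that gains a bond. You can read off two new bonds: C8-C7 forms and N2-C6 forms. The product is a ring of five atoms.

What would you expect from the structures alone? The forecaster reasoned that this reaction should depend chiefly on how low the empty pi orbital of the alkyne lies. It reasoned that the 2-pyridyl ring should conjugate with the triple bond and lower that orbital. The ring nitrogen should add an inductive pull, and the ring should ease the approach of C8 to C7. The methyl group was expected to raise that orbital and give no conjugation. The forecaster concluded that the 2-pyridyl member would have the lower barrier. The forecaster expected a gap of the size typical for an alkyl group swapped for a conjugating aryl group.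

The level is ωB97M-V/def2-TZVP//B3LYP-D3(BJ)/def2-SVP in the gas phase, the energies are given in electronic energy and a barrier is counted from the separated molecules, unless something else is named. Start with the direction of the change. The blind forecast that the 2-pyridyl member would have the lower barrier holds: the barrier in electronic energy above the separated molecules at ωB97M-V/def2-TZVP//B3LYP-D3(BJ)/def2-SVP in the gas phase for the 2-pyridyl member, 10.5 kcal/mol, is lower than that for the methyl member, 16.6 kcal/mol. On the size of the gap, the blind forecast of 4.0 kcal/mol for the gap by which the 2-pyridyl member would lie below the other, both barriers taken in electronic energy above the separated molecules at ωB97M-V/def2-TZVP//B3LYP-D3(BJ)/def2-SVP in the gas phase, came out 2.1 kcal/mol too small. In the calculation, the barrier in electronic energy above the separated molecules at ωB97M-V/def2-TZVP//B3LYP-D3(BJ)/def2-SVP in the gas phase of the 2-pyridyl member lies 6.1 kcal/mol below that of the methyl member.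

Now go to each transition state and read the distances. Bond orders are Wiberg bond orders in the IAO basis, at B3LYP-D3(BJ)/def2-SVP. How close to the start of the path does the saddle point lie? The transition state is early in both members. Begin at C7, the atom that carries the group, and keep both new bonds in view. The methyl member shows C8-C7 at 2.27 Å and N2-C6 at 2.31 Å at the transition state of the methyl member. In the 2-pyridyl member you find C8-C7 at 2.26 Å and N2-C6 at 2.37 Å at the transition state of the 2-pyridyl member. Set the two structures side by side. The two members are about the same in the C8-C7 distance, the share of its change in bond order that C8-C7 has made and the share of its change in bond order that N2-C6 has made, all at the transition state. Where does each step end? The reaction energy in electronic energy between the separate, relaxed molecules of the two sides at ωB97M-V/def2-TZVP//B3LYP-D3(BJ)/def2-SVP in the gas phase for the methyl member, -58.1 kcal/mol, is higher than that for the 2-pyridyl member, -62.8 kcal/mol. Return to the saddle points and take N2-C6. N2-C6 at the transition state of the methyl member, 2.31 Å, is shorter than that bond at the transition state of the 2-pyridyl member, 2.37 Å. How does the barrier go with that distance in this pair?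

In this pair the lower barrier in electronic energy above the separated molecules at ωB97M-V/def2-TZVP//B3LYP-D3(BJ)/def2-SVP in the gas phase goes with the longer N2-C6 distance at the transition state.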